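`Fc1cc(F)cc([C:8]#[N+:5][CH2-:2])c1.c1coc([C:1]#[N:3])n1`

One position changes in this series: the group on C1, the carbon of the cyano group in the varied partner. Four groups are tried there: oxazol-2-yl, trifluoromethyl, 3,5-difluorophenyl and propyl. The other partner stays the same throughout. It is `[CH2-:2][N+:5]#[C:8]c1cc(F)cc(F)c1`, with a 3,5-difluorophenyl ring on C8, a triple bond from C8 to a positively charged N5, and a negatively charged methylene end, C2, on N5. The oxazol-2-yl case, labels included, is drawn as `Fc1cc(F)cc([C:8]#[N+:5][CH2-:2])c1.c1coc([C:1]#[N:3])n1>>Fc1cc(F)cc([C:8]2=[N:5][CH2:2][N:3]=[C:1]2c2ncco2)c1`.

All four members make the same two connections: C8-C1 forms and C2-N3 forms. Each product carries a five-membered ring as drawn. Going round it, the atoms are C8, N5, C2, N3 and C1.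

What differs sits directly on C1, on a ring carbon of each product. Two of the groups attach through a carbon of a ring. In oxazol-2-yl that carbon stands between the ring oxygen and the ring nitrogen, and 3,5-difluorophenyl puts the same aryl group on C1 that the fixed partner has on C8. The other two attach through an open-chain carbon: trifluoromethyl has three fluorines on it, and propyl is a plain chain of three carbons.

How high is the climb for each group, and what else moves with it? To compare the groups we need energies, and energies are given in electronic energy at ωB97M-V/def2-TZVP//B3LYP-D3(BJ)/def2-SVP in the gas phase and a barrier is counted from the separated molecules, unless something else is named. Set side by side, the groups come out like this: in rising order of the barrier in electronic energy above the separated molecules at ωB97M-V/def2-TZVP//B3LYP-D3(BJ)/def2-SVP in the gas phase: the trifluoromethyl member, -1.4 kcal/mol; the oxazol-2-yl member, 3.7 kcal/mol; the 3,5-difluorophenyl member, 5.8 kcal/mol; the propyl member, 8.6 kcal/mol. The spread across the series comes to a range of 10.0 kcal/mol between the lowest and the highest value of the barrier in electronic energy above the separated molecules at ωB97M-V/def2-TZVP//B3LYP-D3(BJ)/def2-SVP in the gas phase in the series.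

Next, the overall energy change in going from the two partners to the ring. In rising order of the reaction energy in electronic energy between the separate, relaxed molecules of the two sides at ωB97M-V/def2-TZVP//B3LYP-D3(BJ)/def2-SVP in the gas phase: the trifluoromethyl member, -73.2 kcal/mol; the oxazol-2-yl member, -68.4 kcal/mol; the 3,5-difluorophenyl member, -65.8 kcal/mol; the propyl member, -62.4 kcal/mol. Does the reaction energy go along with the barrier here?

Among the four members, the reaction energy between the separate, relaxed molecules of the two sides rises with the barrier in electronic energy above the separated molecules at ωB97M-V/def2-TZVP//B3LYP-D3(BJ)/def2-SVP in the gas phase.

The second quantity is the gap between C2 and N3 in the optimised saddle points. In rising order of the length of C2-N3 at the transition state: the propyl member, 2.32 Å; the 3,5-difluorophenyl member, 2.36 Å; the oxazol-2-yl member, 2.40 Å; the trifluoromethyl member, 2.54 Å. Does this distance go along with the barrier?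

Among the four members, the C2-N3 distance at the transition state shrinks as the barrier in electronic energy above the separated molecules at ωB97M-V/def2-TZVP//B3LYP-D3(BJ)/def2-SVP in the gas phase rises.

The other new bond, C8-C1, comes next. The optimised structures have C8-C1 at 2.23 Å at the transition state of the oxazol-2-yl member and C8-C1 at 2.25 Å at the transition state of the trifluoromethyl member. Beside these stand C8-C1 at 2.25 Å at the transition state of the 3,5-difluorophenyl member and C8-C1 at 2.27 Å at the transition state of the propyl member.

The next measure is bond order, and by bond order is meant the Wiberg bond order in the IAO basis, at B3LYP-D3(BJ)/def2-SVP. How far has the ring closure come at the saddle point? The transition state is early in all four members. For the two groups joined through an open-chain carbon, on average the two forming bonds stand at 18% of their change in bond order at the transition state of the trifluoromethyl member, and on average the two forming bonds stand at 24% of their change in bond order at the transition state of the propyl member. For the two ring groups, on average the two forming bonds stand at 23% of their change in bond order at the transition state of the oxazol-2-yl member, and on average the two forming bonds stand at 24% of their change in bond order at the transition state of the 3,5-difluorophenyl member.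

How evenly do the two connections share the change? In rising order of the synchronicity at the transition state: the trifluoromethyl member, 0.77; the oxazol-2-yl member, 0.89, and the 3,5-difluorophenyl member, 0.92, and the propyl member, 0.92, about the same. Two members can be read bond by bond: C8-C1 and C2-N3 are about equally far along at the transition state of the 3,5-difluorophenyl member, and C8-C1 and C2-N3 are about equally far along at the transition state of the propyl member.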